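`C/[C:7](N)=[N:6]\[CH:9]=[C:8](/C)O`

C7 bears a methyl group and an amino group, and C8 bears a methyl group and a hydroxyl group, in the step `C/[C:7](N)=[N:6]\[CH:9]=[C:8](/C)O>>C[C:7]1(N)[N:6]=[CH:9][C:8]1(C)O`. C9, between C8 and N6, carries a single hydrogen, and N6 has the two carbons C7 and C9 as its neighbours. A carbon-carbon bond forms, a carbon-nitrogen single bond becomes a double bond, a carbon-carbon double bond becomes a single bond and a carbon-nitrogen double bond becomes a single bond: this step and the other members of its class, steps that start from one molecule, taken from a public data set and computed anew, share this pattern of bonds. The class takes in which changing bonds share an atom and leaves out all else in a structure; in size the members go up to 10 non-hydrogen atoms.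

What kind of molecule reacts? The reactant is an open chain, and its backbone runs C7, N6, C9, C8. Double bonds stand at C7-N6 and C8-C9, and the single bond C9-N6 joins them.

Which bonds change, and between which atoms? C8-C7 forms and links the two ends of the backbone. C8-C9 drops to a single bond, C7-N6 drops to a single bond, and C9-N6 rises to a double bond.

What is new in the product? It contains a ring of four atoms, C7, N6, C9 and C8. C7 now bears its methyl and amino groups, N6 and C8, all through single bonds, and C8 bears its methyl and hydroxyl groups, C9 and C7. The amino group and the hydroxyl group stand on neighbouring ring carbons, and the one double bond of the ring joins C9 and N6.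

Both barriers are electronic energies in the gas phase, counted from the minimum at the reactant end of the path, on geometries from B3LYP-D3(BJ)/def2-SVP. From B3LYP/def2-SVP to B3LYP-D3(BJ)/def2-SVP this step's barrier goes from 39.9 kcal/mol to 39.3 kcal/mol: by -0.6 kcal/mol. That move has a median of -0.3 kcal/mol in its class (289 steps computed alike) and runs from -0.8 kcal/mol to +0.1 kcal/mol in eight of ten: this step lies inside that span. A small median move, -0.3 kcal/mol: the allowance is what to mind; the barrier at B3LYP-D3(BJ)/def2-SVP of a next step computed alike is estimated by its barrier at B3LYP/def2-SVP with the class's median added, give or take 0.5 kcal/mol: in the class itself that held for eight of ten or more of the steps. With nothing added this step's barriers at B3LYP/def2-SVP and at B3LYP-D3(BJ)/def2-SVP lie 0.6 kcal/mol apart; once the median is added the distance is 0.3 kcal/mol (the sum: 39.6 kcal/mol): within the allowance. This step is one of the 289 steps counted.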